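What sits on the reacting atoms, as drawn in `CC(=O)/[CH:4]=[N+:5](/C)[O-:3].CC(=O)N[CH:8]=[CH2:9]>>CC(=O)N[C@H:8]1[O:3][N:5](C)[C@@H:4](C(C)=O)[CH2:9]1`? C4 carries an acetyl group and is double-bonded to N5. N5 carries a methyl group and the positive charge, and O3 on N5 carries the negative charge. On the other partner, C8 carries the acetamido group through its nitrogen and is double-bonded to C9, a methylene end. C4-C9 and O3-C8 form, while C4-N5 and C9-C8 each drop to a single bond. A five-membered ring closes, holding O3, N5, C4, C9 and C8. As drawn, from left to right, this step is a 1,3-dipolar cycloaddition of a nitrone to an alkene.

What could be said about the energy from the drawing alone? The forecaster reasoned that the acetyl group on C4 made the nitrone electron-poor. It reasoned that the amide nitrogen pushed electron density onto C9. The forecaster thought that this pairing gave a small frontier-orbital gap. It expected a barrier below that of an unactivated nitrone and alkene. It also expected lost conjugation of the acetyl group and the amide nitrogen to cost some energy. For the overall change, the forecaster reasoned that two pi bonds turning into two sigma bonds would make the step strongly downhill. It expected lost conjugation to trim that gain.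

Which saddle point is in question? It is the exo one, with a ring of five reacting atoms and with the carbonyl of the acetyl group on C4 s-trans to the C4-N5 bond. A height means nothing until its terms are fixed: unless the sentence names something else, read every energy as electronic energy at ωB97M-V/def2-TZVP on geometries from B3LYP-D3(BJ)/def2-SVP in the gas phase and every barrier as measured from the separated molecules. On those terms the calculation finds a barrier of 10.4 kcal/mol above the separated molecules, in electronic energy at ωB97M-V/def2-TZVP//B3LYP-D3(BJ)/def2-SVP in the gas phase. The blind forecast of 11.0 kcal/mol for the barrier in electronic energy above the separated molecules at ωB97M-V/def2-TZVP//B3LYP-D3(BJ)/def2-SVP in the gas phase was 0.6 kcal/mol too high, which counts as a hit.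

Is a bare electronic energy the quantity to trust? Vibrations come in next, starting with a barrier of 12.0 kcal/mol above the separated molecules, in electronic energy with zero-point energy at ωB97M-V/def2-TZVP//B3LYP-D3(BJ)/def2-SVP in the gas phase. Enthalpy brings a barrier of 11.1 kcal/mol above the separated molecules, in enthalpy at ωB97M-V/def2-TZVP//B3LYP-D3(BJ)/def2-SVP in the gas phase. What about free energy? The harmonic treatment shows a barrier of 26.2 kcal/mol above the separated molecules, in free energy (harmonic, 1 atm) at ωB97M-V/def2-TZVP//B3LYP-D3(BJ)/def2-SVP in the gas phase.

That treatment deserves a question of its own. The treatment of low modes after Grimme gives each vibration an entropy between that of a harmonic oscillator and that of a free rotor, closer to the rotor the softer the vibration, while zero-point energy and enthalpy stay harmonic. With it the saddle point stands at a barrier of 26.5 kcal/mol above the separated molecules, in free energy (low modes after Grimme, 1 atm) at ωB97M-V/def2-TZVP//B3LYP-D3(BJ)/def2-SVP in the gas phase.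

And what does the standard state do? The harmonic treatment then shows a barrier of 24.3 kcal/mol above the separated molecules, in free energy (harmonic, 1 M) at ωB97M-V/def2-TZVP//B3LYP-D3(BJ)/def2-SVP in the gas phase. With low modes after Grimme, the same change brings a barrier of 24.6 kcal/mol above the separated molecules, in free energy (low modes after Grimme, 1 M) at ωB97M-V/def2-TZVP//B3LYP-D3(BJ)/def2-SVP in the gas phase. The barrier, counted from the separated molecules, rises by 14.2 kcal/mol when free energy (low modes after Grimme, 1 M) takes the place of electronic energy at B3LYP-D3(BJ)/def2-SVP in the gas phase.

Does the height depend on the method applied to fixed geometries? On the geometries optimised at B3LYP-D3(BJ)/def2-SVP, the saddle point's and those of the minima on both sides, the barrier in electronic energy above the separated molecules in the gas phase comes to 6.0 kcal/mol at B3LYP-D3(BJ)/def2-SVP, 10.5 kcal/mol at ωB97X-D/6-311+G(d,p), 8.2 kcal/mol at ωB97X-D/def2-SVP, 13.0 kcal/mol at ωB97X-D/def2-TZVP and 10.4 kcal/mol at ωB97M-V/def2-TZVP. Taking the levels one at a time, going from B3LYP-D3(BJ)/def2-SVP to ωB97X-D/def2-SVP//B3LYP-D3(BJ)/def2-SVP, in electronic energy in the gas phase, raises the barrier, counted from the separated molecules, by 2.2 kcal/mol. Next, going from B3LYP-D3(BJ)/def2-SVP to ωB97X-D/6-311+G(d,p)//B3LYP-D3(BJ)/def2-SVP, in electronic energy in the gas phase, raises the barrier, counted from the separated molecules, by 4.5 kcal/mol. Then going from B3LYP-D3(BJ)/def2-SVP to ωB97X-D/def2-TZVP//B3LYP-D3(BJ)/def2-SVP, in electronic energy in the gas phase, raises the barrier, counted from the separated molecules, by 7.0 kcal/mol.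

Where does the step lead? The path closes with a -18.1 kcal/mol reaction energy between the minima at the two ends of the path, in electronic energy at B3LYP-D3(BJ)/def2-SVP in the gas phase. A second reading gives a -27.1 kcal/mol reaction energy between the minima at the two ends of the path, in electronic energy at ωB97M-V/def2-TZVP//B3LYP-D3(BJ)/def2-SVP in the gas phase. The two sides show a -35.9 kcal/mol reaction energy between the separate, relaxed molecules of the two sides, in electronic energy at ωB97M-V/def2-TZVP//B3LYP-D3(BJ)/def2-SVP in the gas phase. The blind forecast of -24.0 kcal/mol for the reaction energy in electronic energy between the separate, relaxed molecules of the two sides at ωB97M-V/def2-TZVP//B3LYP-D3(BJ)/def2-SVP in the gas phase was 11.9 kcal/mol too high.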